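Two bonds have to be made in `CS(=O)(=O)[C:4]([CH:2]=[CH2:8])=[CH2:5].c1cc(C[CH:7]=[O:1])co1>>CS(=O)(=O)[C:4]1=[CH:2][CH2:8][C@@H:7](Cc2ccoc2)[O:1][CH2:5]1`: C8-C7 forms, C5-O1 forms, and a ring of six atoms closes. Nothing has to be broken outright, but C7-O1 drops to a single bond, C8-C2 drops to a single bond, C4-C5 drops to a single bond, and C2-C4 rises to a double bond.

That drawing carries the methylsulfonyl group. The diene of the methylsulfonyl member is `C=CC(=C)S(C)(=O)=O`, the diene of the ethyl member is `C=CC(=C)CC`, and the other molecule, `O=CCc1ccoc1`, stays the same in both.

Let us place the change. The group stands on C4, an atom that takes no new bond to the partner. C4 is bonded to C5, which takes the new bond to O1, and C2 stands between C4 and C8, the carbon that takes the new bond to C7. What does the swap from ethyl to methylsulfonyl do to the barrier? What happens at each of the new bonds at the transition state, and where does the step end?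

We fix our terms before any energy: the level is ωB97M-V/def2-TZVP//B3LYP-D3(BJ)/def2-SVP in the gas phase, the energies are given in electronic energy and a barrier is counted from the separated molecules, unless something else is named. On the barrier, from the ethyl member to the methylsulfonyl member the barrier in electronic energy above the separated molecules at ωB97M-V/def2-TZVP//B3LYP-D3(BJ)/def2-SVP in the gas phase goes down by 4.7 kcal/mol, from 25.7 kcal/mol to 21.0 kcal/mol.

Now the two saddle points. Each is exo, with the reacting atoms in a ring of six. In the calculation, the transition state is central in both members. For the bonds, bond orders are Wiberg bond orders in the IAO basis, at B3LYP-D3(BJ)/def2-SVP. How far has each new bond come in one member against the other? The two members are about the same in the share of its change in bond order that C8-C7 has made and the share of its change in bond order that C5-O1 has made, all at the transition state.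

The distances are where we look next. C5 stands next to the varied group on C4. How long is C5-O1 in each optimised structure? C5-O1 at the transition state of the ethyl member, 2.05 Å, is longer than that bond at the transition state of the methylsulfonyl member, 1.98 Å. Then to C8-C7, with C2 between C8 and the group: what is its length? C8-C7 at the transition state of the methylsulfonyl member, 2.09 Å, is longer than that bond at the transition state of the ethyl member, 2.03 Å.

Where does the step end for each member? The reaction energy in electronic energy between the separate, relaxed molecules of the two sides at ωB97M-V/def2-TZVP//B3LYP-D3(BJ)/def2-SVP in the gas phase for the methylsulfonyl member, -30.6 kcal/mol, is lower than that for the ethyl member, -28.2 kcal/mol. A second pair of barriers belongs on the board too: the barrier in electronic energy above the separated molecules at B3LYP-D3(BJ)/def2-SVP in the gas phase for the ethyl member, 19.5 kcal/mol, is higher than that for the methylsulfonyl member, 16.1 kcal/mol.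

Does the barrier go along with the C5-O1 distance in this pair?

In this pair the lower barrier in electronic energy above the separated molecules at ωB97M-V/def2-TZVP//B3LYP-D3(BJ)/def2-SVP in the gas phase goes with the shorter C5-O1 distance at the transition state.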